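Which groups sit on or next to the reacting atoms? The drawing settles that: `CN1[CH2:7][CH:6]=[C:4](Cc2ccccc2)[CH2:3]1>>Cn1[cH:7][cH:6][c:4](Cc2ccccc2)[cH:3]1.[H][H]`. The ring on the left has five atoms, and its nitrogen carries a methyl group. C3 and C7 flank that nitrogen, and both are saturated ring carbons. C3 holds H3 and C7 holds H7. C4 and C6 share the double bond of the ring. The benzyl group stands on C4, right beside C3, whereas C6, beside C7, carries a hydrogen. The benzyl group reaches the ring through a saturated carbon, and its phenyl ring stands one atom away from C4.

What must change? H7-C7 and C3-H3 break, and H7-H3 forms between the two hydrogens that leave. Inside the ring, C7-C6 and C4-C3 gain double-bond character, and C6-C4 drops to a single bond.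

As drawn, from left to right, this step is a loss of dihydrogen from a five-membered ring (a 1,4-elimination across the ring).

What could be reasoned from these structures alone, with no calculation at hand? The forecaster reasoned that two strong carbon-hydrogen bonds must stretch at once. It reasoned that the bond between the hydrogens would be partly made at the saddle point. That should make the step allowed but not cheap. The forecaster argued that the gain of a conjugated ring and the nitrogen lone pair should lower the cost. The benzyl group was thought to be a spectator with a marginal effect on the barrier. The forecaster concluded with one figure for the barrier.

And the timing of the bonds? The forecaster judged C3 and C7 nearly equivalent by the pseudo-symmetry of the ring. It reasoned that the benzyl group would set them too little apart to stagger the two cleavages. The two carbon-hydrogen bonds should then change together. The forecaster reasoned that two bonds breaking and one forming at a modest net gain should give a central transition state. It expected the path to run in one smooth stage with no intermediate.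

All of this is reasoning, and a sceptic wants it tested. To test it, the terms have to be fixed. Barriers are counted from the minimum at the reactant end of the path; unless something else is named they are given in electronic energy, in the gas phase, at B3LYP-D3(BJ)/def2-SVP. By bond order is meant the Wiberg bond order in the IAO basis, by charge the IAO charge.

The atoms to watch are the two hydrogens and the carbons that hold them. 5% into the stretch of the path in which the bonds change, the electronic energy at B3LYP-D3(BJ)/def2-SVP in the gas phase stands at 22.2 kcal/mol above the minimum at the reactant end of the path; H7-H3 is 1.66 Å long (bond order 0.05), H7-C7 is 1.20 Å long (0.84), C3-H3 is 1.19 Å long (0.85).

Now the first thing that has to be known: how high is the saddle point? The calculation finds a barrier of 46.2 kcal/mol in electronic energy above the minimum at the reactant end of the path at B3LYP-D3(BJ)/def2-SVP in the gas phase. Beside it stands a barrier of 48.5 kcal/mol in electronic energy above the minimum at the reactant end of the path at ωB97M-V/def2-TZVP//B3LYP-D3(BJ)/def2-SVP in the gas phase. On the height: the blind forecast of 40.0 kcal/mol for the barrier in electronic energy above the minimum at the reactant end of the path at B3LYP-D3(BJ)/def2-SVP in the gas phase lies 6.2 kcal/mol under the calculated value.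

Where on the path does that saddle point lie? The transition state comes at 36% of the stretch of the path in which the bonds change. How far have the three bonds come at that spot? 36% into the stretch of the path in which the bonds change, the electronic energy at B3LYP-D3(BJ)/def2-SVP in the gas phase stands at 46.2 kcal/mol above the minimum at the reactant end of the path; H7-H3 is 1.11 Å long (bond order 0.40), H7-C7 is 1.51 Å long (0.48), C3-H3 is 1.49 Å long (0.48). The blind forecast that the transition state would be central holds: judged by how far the bond changes have come, the transition state is central.

A single geometry cannot answer the next question, which concerns the whole course of the two breaking bonds. Does one of them part from its carbon ahead of the other? H7-C7 is half changed at 37% of the stretch of the path in which the bonds change, and C3-H3 is half changed at 37% of that stretch. H7-C7 and C3-H3 are about equally far along at the transition state. As for their sequence, the blind forecast that the two bonds would change together along the path holds: along the path H7-C7 and C3-H3 change together.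

And does the new bond H7-H3 keep pace with those two? Along the path H7-C7 and H7-H3 change together, and along the path C3-H3 and H7-H3 change together.

Does anything interrupt the way between the two ends, a stop where the atoms could rest? The blind forecast that the path would run in one stage holds: the path runs in one stage.

Past the saddle point the eye returns to H7 and H3, and to C7 and C3. 49% into the stretch of the path in which the bonds change, the electronic energy at B3LYP-D3(BJ)/def2-SVP in the gas phase stands at 41.8 kcal/mol above the minimum at the reactant end of the path; H7-H3 is 0.91 Å long (bond order 0.64), H7-C7 is 1.66 Å long (0.26), C3-H3 is 1.64 Å long (0.27).

The point at 49% of that stretch is not the path's end: its energy stands 37.6 kcal/mol above the minimum at the product end of the path. The calculation gives a reaction energy in electronic energy between the minima at the two ends of the path at B3LYP-D3(BJ)/def2-SVP in the gas phase that comes to 4.2 kcal/mol. The forecaster's guess of a modest net gain does not hold at this level: in electronic energy the step is slightly uphill.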